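On seeing `CC(=O)OC[C@@H:3]1[O:6][C:1](=O)[C:2]1(C)C>>CC(=O)OC[CH:3]=[O:6].C[C:2](C)=[C:1]=O`, the forecaster thought of a four-membered lactone ring that would come apart into two unsaturated fragments.

What does the drawing itself say? The ring holds C1, C2, C3 and O6. C1 bears the carbonyl oxygen and stands between O6 and C2. C2 carries two methyl groups, and C3 carries one hydrogen and the acetoxymethyl group. C2-C3 and O6-C1 break, while C2-C1 and C3-O6 each rise to a double bond. The ester group of the side chain takes no part in these changes. The step drawn here, read from left to right, is a [2+2] cycloreversion of a beta-lactone to a ketene and a carbonyl compound.

How far should each ring bond be stretched at the top of the path? The forecaster reasoned that a polar break of C2-C3 would put negative charge on C2, next to the lactone carbonyl, and positive charge on C3, next to O6. It judged that pair to be well stabilised. The forecaster reasoned that a break of O6-C1 would instead put negative charge on O6 and an acyl-type cation on C1. It thought this pair less comfortable. The forecaster assumed that the two methyl groups on C2 would favour early ketene character at that carbon. It also assumed that the acetoxymethyl group would only slightly disfavour cation character on C3. The forecaster concluded that C2-C3 would be the more stretched of the two bonds, and it concluded that O6-C1 would remain a partial bond.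

How much should the climb cost? The forecaster reasoned that two ring bonds would have to stretch far before the new multiple bonds paid back. It expected no low-lying diradical or ionic alternative to this path.

What should the top of the path look like? The forecaster pictured one bond well broken and the other only partly so. It assumed that the fragments would not yet be planar, and it judged the transition state central.

The calculation can now speak to each of these questions, beginning with the energies. Unless something else is named, an energy here is an electronic energy at ωB97M-V/def2-TZVP on geometries from B3LYP-D3(BJ)/def2-SVP in the gas phase, and a barrier is counted from the reactant at its lowest located minimum. The overall change comes to a 37.1 kcal/mol reaction energy in electronic energy between the separate, relaxed molecules of the two sides at ωB97M-V/def2-TZVP//B3LYP-D3(BJ)/def2-SVP in the gas phase. The climb comes out as a 60.6 kcal/mol barrier in electronic energy above the reactant at its lowest located minimum at ωB97M-V/def2-TZVP//B3LYP-D3(BJ)/def2-SVP in the gas phase. The blind forecast of 48.0 kcal/mol for the barrier in electronic energy above the reactant at its lowest located minimum at ωB97M-V/def2-TZVP//B3LYP-D3(BJ)/def2-SVP in the gas phase lies 12.6 kcal/mol under the calculated value.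

Does anything interrupt the way from the lactone to the two fragments? The path runs in one stage.

Next comes the ring bond between the two carbons. The optimised structures have a C2-C3 distance of 1.56 Å at the reactant end of the path and a C2-C3 distance of 2.20 Å at the transition state. The forecast of 2.25 Å for C2-C3 is 0.05 Å longer than the calculated value and counts as a hit.

The ring bond between oxygen and the carbonyl carbon is the remaining distance. Here the calculation has an O6-C1 distance of 1.37 Å at the reactant end of the path and an O6-C1 distance of 1.97 Å at the transition state. The forecast of 1.75 Å for O6-C1 is 0.22 Å shorter than the calculated value.

How far have the bonds come on the way to the fragments? The charges are IAO charges and the bond orders are of Wiberg's kind, in the IAO basis, at B3LYP-D3(BJ)/def2-SVP. The bond order of C2-C3 at the transition state, 0.35, and that of O6-C1, 0.32, are about the same. The two bonds on the other side of the change stand at C2-C1 with a bond order of 1.31 at the transition state and C3-O6 with a bond order of 1.40. Counted as progress, C2-C3 has made 63% of its change in bond order, and O6-C1 has made 69% of its change in bond order. On average the two breaking bonds stand at 66% of their change in bond order, and the path shows a synchronicity of 0.95 at the transition state. The two bonds are thus more evenly broken than in the forecaster's picture of one well broken and the other only partly so. The blind forecast that the transition state would be central does not hold: the transition state is late.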